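What I look at in any pair like this is what hangs on the reacting atoms. The nitrone `CC(=O)/[CH:1]=[N+:9](/C)[O-:2]` has an acetyl group directly on its carbon C1 and a methyl group on its nitrogen N9, with O2 as the third reacting atom, while the alkene `N#CC[CH:5]=[CH2:4]` has a cyanomethyl group on C5, a methylene carrying a cyano group, and its other end, C4, is a plain methylene. The product side is one molecule, `CC(=O)[C@@H:1]1[N:9](C)[O:2][C@@H:5](CC#N)[CH2:4]1`. The step drawn here, read from left to right, is a 1,3-dipolar cycloaddition of a nitrone to an alkene. Two bonds are new on the product side. C1-C4 forms between the carbon with the acetyl group and the plain methylene end of the alkene. O2-C5 forms between the nitrone oxygen and the alkene carbon with the cyanomethyl group. C1-N9 drops to a single bond. C4-C5 drops to a single bond as well. The plus charge drawn on N9 and the minus charge drawn on O2 are gone, and the product is drawn with no formal charges. The new ring has five atoms, in the order C1, N9, O2, C5, C4. C1 and C5 are drawn as defined stereocentres on the product side, and neither carbon is one on the reactant side. Energies, geometries and harmonic frequencies alike come from B3LYP-D3(BJ)/def2-SVP, gas phase; throughout this class two molecules become one; for both reaction energies the reactant side's energy is taken off the product side's: a difference between the separate, relaxed molecules of the two sides. For this step the calculation gives a reaction energy of -30.3 kcal/mol in electronic energy and of -26.6 kcal/mol with zero-point energy: its correction is +3.7 kcal/mol. The correction is a change in zero-point energy, the energy that every vibration keeps even at absolute zero: two molecules end as one, so free motion has turned into further vibrations, and the product side holds more zero-point energy. Over all 22,029 computed steps in which two molecules become one, whatever their class, none larger than 28 non-hydrogen atoms, the corrections have their median at +4.5 kcal/mol; +3.4 kcal/mol to +5.6 kcal/mol holds four in five; so a step of no known class is estimated by its electronic reaction energy plus 4.5 kcal/mol, with 1.1 kcal/mol as the margin. That margin comes from the classes counted, most of them cycloadditions, and holds less often outside them. Counting this class alone, 494 steps give a median correction of +4.2 kcal/mol, four in five between +3.6 kcal/mol and +4.7 kcal/mol; this step lies inside that range. With the class known, add 4.2 kcal/mol to a further step's electronic reaction energy to get the one with zero-point energy, with a margin of 0.6 kcal/mol, that range's farthest reach from its median; both margins are on the correction between the two kinds of energy, neither on the level's own error. Here the rule by the count of molecules yields -25.8 kcal/mol and the calculation -26.6 kcal/mol: a gap of 0.8 kcal/mol, inside that rule's margin of 1.1 kcal/mol. By the class's rule the estimate is -30.3 kcal/mol plus 4.2 kcal/mol, or -26.1 kcal/mol: a gap of 0.5 kcal/mol to the computed -26.6 kcal/mol, inside that rule's margin of 0.6 kcal/mol; of the two the class's rule lands nearer.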